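`CC(C)(C)C[NH2:1].C=[CH:6][CH:9]=O`

The nitrogen N1 of the primary amine carries a neopentyl group, whose methylene carbon is bonded to N1 and to a quaternary carbon with three methyl groups. Besides that group, N1 bears two hydrogens, one of which is H1, and a lone pair. The partner is acrolein, an aldehyde in which the carbonyl carbon C9 bears the oxygen, one hydrogen and C6. C6 is the inner carbon of a vinyl group and bears one hydrogen and a double bond to a terminal methylene. The reaction is drawn as `CC(C)(C)C[NH2:1].C=[CH:6][CH:9]=O>>CC(C)(C)C[NH:1][CH:9]=O.C=[CH2:6]`. The steps classed with this one are steps that start from two molecules, taken from a public data set and computed anew; they share one pattern of bonds with it: a carbon-hydrogen bond forms, a carbon-nitrogen bond forms, a carbon-carbon bond breaks and a hydrogen-nitrogen bond breaks. The sorting looks at the changing bonds and at which of them share an atom, at nothing beyond in the molecules; the members hold up to 10 non-hydrogen atoms. Four bonds change, and all four lie among the atoms N1, H1, C6 and C9. On the amine side, N1-H1 breaks, which takes one of the two hydrogens from the nitrogen. On the aldehyde side, C9-C6 breaks, the single bond between the carbonyl carbon and the vinyl group. The fragments then exchange partners: H1-C6 forms, so H1 takes the place of C9 on the vinyl carbon, and N1-C9 forms, so the nitrogen takes the place of C6 on the carbonyl carbon. At the saddle point, N1, H1, C6 and C9 make up a ring of four atoms. The new bonds give a formamide, whose nitrogen now bears the neopentyl group, one hydrogen and the formyl carbon C9, and ethene, in which C6 now bears the former H1. Electronic energies in the gas phase, barriers from the separated molecules; both levels on geometries from B3LYP-D3(BJ)/def2-SVP. The barrier of this step: 62.2 kcal/mol at M06-2X/def2-TZVP; 62.9 kcal/mol at ωB97M-V/def2-TZVP; the move, +0.7 kcal/mol. Eight of ten of the 90 steps of its class computed alike show a move between +0.1 kcal/mol and +1.1 kcal/mol, with a median of +0.6 kcal/mol: this step lies inside that span. A next step of this class computed alike: its barrier at M06-2X/def2-TZVP plus the class's median, give or take 0.5 kcal/mol, is what to expect at ωB97M-V/def2-TZVP: it held in eight of ten or more of these steps. Left as it stands, this step's 62.2 kcal/mol at M06-2X/def2-TZVP lies 0.7 kcal/mol from its barrier at ωB97M-V/def2-TZVP; once the median is added the distance is 0.1 kcal/mol (the sum: 62.8 kcal/mol): within the allowance. This step is one of the 90 steps counted.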